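The bonds to make and break, by atom label, start from this drawing: `CC(C)c1cc[c:5]([N:7]=[N+:4]=[N-:6])[n:3]c1>>CC(C)c1cc[c:5]2[n:7][n:4][n:6][n:3]2c1`. The step drawn here, read from left to right, is an azide-tetrazole ring closure. N3-N6 is the one new bond to make. C5-N7 gains double-bond character. N4-N6 and N4-N7 are also in play: drawn double in the azide, they are aromatic ring bonds in the product. Nothing has to break outright: every atom keeps the neighbours it has in the reactant.

Reactant now, for later me. It is a pyridine ring with two substituents. N3 is the ring nitrogen, and it carries no substituent. C5 is the ring carbon right next to N3, and it carries the azide group through N7. The azide chain runs N7, N4, N6, with a double bond on each side of N4. As drawn, N4 has a formal positive charge and N6, the terminal nitrogen, a formal negative charge. The second substituent is an isopropyl group. Its ring carbon is separated from C5 by two unsubstituted ring carbons, and from N3 by one. That group takes part in none of the bond changes.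

The product has a new five-membered ring fused to the six-membered pyridine ring. Its atoms are C5, N7, N4, N6 and N3, and the edge shared by the two rings is the bond between C5 and N3. N3 now bears three ring bonds, one of them to N6. N6 now has N3 and N4 as neighbours, and N7 has C5 and N4. The formal charges of the azide are gone in the drawn product. The isopropyl group stays on its ring carbon.

Barriers from the reactant at its lowest located minimum, in electronic energy, in the gas phase, on geometries optimised at B3LYP-D3(BJ)/def2-SVP. Between B3LYP-D3(BJ)/def2-SVP and B3LYP-D3(BJ)/def2-TZVP this step's barrier moves by +0.1 kcal/mol: from 20.7 kcal/mol to 20.8 kcal/mol. Of its class 355 steps are computed alike: for them that move has a median of -0.1 kcal/mol, and eight of ten lie between -0.5 kcal/mol and +0.7 kcal/mol: this step lies inside that span. Between B3LYP-D3(BJ)/def2-SVP and B3LYP-D3(BJ)/def2-TZVP the class's median move is small, -0.1 kcal/mol: on a next step of this class computed alike it is the allowance that counts: 0.8 kcal/mol around the barrier at B3LYP-D3(BJ)/def2-SVP with the median added, as in eight of ten or more of these steps. On this step itself 20.7 kcal/mol with the median added gives 20.6 kcal/mol, 0.2 kcal/mol from the 20.8 kcal/mol at B3LYP-D3(BJ)/def2-TZVP: within that allowance.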